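Bonds to make and unmake in `Clc1cccc([N:5]=[N+:7]=[N-:2])c1.NC(=O)[CH:6]=[CH2:1]>>NC(=O)[C@H:6]1[N:5](c2cccc(Cl)c2)[N:7]=[N:2][CH2:1]1`: N5-C6 and N2-C1 form, N5-N7 and C6-C1 each drop to a single bond. Nothing comes apart outright: N5 stays joined to N7, and C6 stays joined to C1. N2-N7 is drawn as a double bond on both sides of the arrow, so the drawing shows no change there.

Who is who. On the left stands an aryl azide: the chain N5, N7, N2 is attached to a meta-chlorophenyl ring through N5, with a formal plus on the middle atom N7 and a formal minus on the terminal atom N2. On the right stands acrylamide: C6 carries the primary amide group and one hydrogen, and C1 is the methylene end of the double bond. The two ends of the double bond differ, and so do the two ends of the azide, so two orientations can be drawn. This one pairs N5, the aryl-bearing nitrogen, with C6, the amide-bearing carbon, and the terminal N2 with the methylene carbon C1.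

Follow the atoms round the product: C6, N5, N7, N2, C1 and back to C6 make a five-membered ring, a triazoline. N5 keeps the aryl group and is now bonded to three atoms: the aryl carbon, N7 and C6. N7 and N2 share the one double bond of the ring, and the formal charges of the azide are gone. C6 keeps the amide group and now has four different substituents, so it is a stereocentre. The chlorine and the amide group are spectators as drawn: no bond to either changes.

N5-C6 and N2-C1 belong to the same step. At its transition state the reacting atoms form a ring of five atoms, and the amide carbonyl group is s-trans to the reacting C6-C1 double bond. What remains for these notes is the height of that saddle point.

No structure was relaxed in a solvent: each number there rests on single points at the gas-phase geometries and is set against the gas phase; energies are electronic, at B3LYP-D3(BJ)/def2-SVP, the barrier counted from the complex of the two partners; 0.5 kcal/mol or less counts as about the same. For this cycloaddition the calculation finds a barrier of 16.2 kcal/mol in the gas phase. In acetonitrile the conductor-like model raises the barrier by 0.6 kcal/mol and SMD lowers it by 0.7 kcal/mol. In toluene the conductor-like model raises the barrier by 0.3 kcal/mol and SMD lowers it by 1.1 kcal/mol: the first counts as about the same as in the gas phase. Between the two solvents in the conductor-like model the barrier differs by 0.3 kcal/mol, which counts as about the same. By charge is meant the IAO charge. The labelled atoms are the three azide nitrogens N5, N7 and N2 and the two alkene carbons C6 and C1: N5-C6 and N2-C1 form, N5-N7 and C6-C1 drop to a single bond, and N2-N7 is drawn double on both sides. Signs aside, the labelled atoms bear 0.27 e less charge at the transition state than at the reactant end of the path. Take 100 steps computed alike whose labelled atoms bear over 0.10 e less charge, signs aside, at the transition state: acetonitrile in the conductor-like model lowers the barrier in 31 of them, leaves it about the same in 36 and raises it in 33; this step is among the 33 with the higher barrier; in SMD acetonitrile lowers this step's barrier.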